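In `N#Cc1cccc([C:5]#[N+:4][O-:3])c1` the carbon C5 of the nitrile oxide unit is bonded directly to a benzene ring, which carries a cyano group at the meta position. The oxygen O3 bears the formal negative charge and N4 the positive one. In `COC(=O)[C:1]#[C:6]C(F)(F)F` the alkyne carbon C1 carries the methyl ester group and C6 the trifluoromethyl group. The product `COC(=O)[c:1]1[o:3][n:4][c:5](-c2cccc(C#N)c2)[c:6]1C(F)(F)F` is a five-membered ring. C5-C6 forms and O3-C1 forms, so the oxygen ends up next to the ester-bearing carbon and the aryl-bearing carbon next to the trifluoromethyl-bearing one. At the saddle point the reacting atoms form a ring of five atoms.

How high is the barrier of this step, and how does the answer depend on where the count begins and on the level at which the energy is evaluated? A convention comes first: energies are given in electronic energy at ωB97M-V/def2-TZVP//B3LYP-D3(BJ)/def2-SVP in the gas phase, unless something else is named, and a barrier is counted from the separated molecules. For this cycloaddition the calculation yields a 9.4 kcal/mol barrier in electronic energy above the separated molecules at ωB97M-V/def2-TZVP//B3LYP-D3(BJ)/def2-SVP in the gas phase.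

The two partners can also meet in a complex ahead of the saddle point, and that complex is a second starting point. Counted from there, the same saddle point shows a 15.4 kcal/mol barrier in electronic energy above the complex of the two partners at ωB97M-V/def2-TZVP//B3LYP-D3(BJ)/def2-SVP in the gas phase.

What do other levels make of the same geometries? In a side-by-side evaluation, with the saddle point and the minima on both sides kept as optimised at B3LYP-D3(BJ)/def2-SVP, the barrier in electronic energy above the separated molecules in the gas phase comes to 5.5 kcal/mol at B3LYP-D3(BJ)/def2-SVP, 12.0 kcal/mol at B3LYP/6-31G(d), 4.1 kcal/mol at B3LYP-D3(BJ)/6-31G(d), 10.7 kcal/mol at ωB97X-D/6-311+G(d,p) and 9.4 kcal/mol at ωB97M-V/def2-TZVP. Against the geometry's own level the shifts can be stated one at a time. In the calculation, going from B3LYP-D3(BJ)/def2-SVP to B3LYP/6-31G(d)//B3LYP-D3(BJ)/def2-SVP, in electronic energy in the gas phase, raises the barrier, counted from the separated molecules, by 6.5 kcal/mol. With the same functional and basis set plus the empirical correction, going from B3LYP-D3(BJ)/def2-SVP to B3LYP-D3(BJ)/6-31G(d)//B3LYP-D3(BJ)/def2-SVP, in electronic energy in the gas phase, lowers the barrier, counted from the separated molecules, by 1.4 kcal/mol. Finally, going from B3LYP-D3(BJ)/def2-SVP to ωB97X-D/6-311+G(d,p)//B3LYP-D3(BJ)/def2-SVP, in electronic energy in the gas phase, raises the barrier, counted from the separated molecules, by 5.2 kcal/mol.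

How far apart do the two zeros lie at the level of the geometry itself? There, counted from the complex of the two partners the barrier in electronic energy at B3LYP-D3(BJ)/def2-SVP in the gas phase is 8.3 kcal/mol higher than counted from the separated molecules. Keep basis-set superposition in mind: with a double-zeta basis, partners that sit close use each other's basis functions, so the complex and the saddle point both come out a few kcal/mol too low relative to the separated molecules.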